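I start with the drawing: `CS(=O)(=O)[N:6]=[N+:9]=[N-:7].C[C:1]#[C:4]C(F)F>>CS(=O)(=O)[n:6]1[n:9][n:7][c:1](C)[c:4]1C(F)F`. On the azide, N6 carries the methylsulfonyl group. The sulfur there holds two oxygens and a methyl group. N9 sits in the middle of the nitrogen chain and bears the formal plus charge. N7 is the terminal nitrogen and bears the formal minus charge. On the alkyne, C1 carries a methyl group. C4 carries the difluoromethyl group, with both fluorines on the carbon attached to C4. C1 and C4 are joined by the triple bond.

Now the right-hand side. Two bonds form: N6-C4 and N7-C1. Each new bond joins an end of the nitrogen chain to an alkyne carbon. N6 goes to C4, the carbon with the difluoromethyl group. N7 goes to C1, the carbon with the methyl group. No hydrogen moves. No atom leaves: every atom of both reactants stands in the product. The product as drawn holds a ring of five atoms. It runs N6, N9, N7, C1, C4 and back to N6.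

The step drawn here, read from left to right, is a 1,3-dipolar cycloaddition of an azide to an alkyne.

I need my terms fixed before I use any number. Energies are given in electronic energy at B3LYP-D3(BJ)/def2-SVP in the gas phase and a barrier is counted from the complex of the two partners, unless something else is named. The bond orders are of Wiberg's kind, in the IAO basis and the charges are IAO charges.

I follow the path now from the reactant end. The pairs to watch are N6 with C4 and N7 with C1. In the calculation, 2% of the way along the stretch of the path in which the bonds change, the electronic energy at B3LYP-D3(BJ)/def2-SVP in the gas phase lies 13.3 kcal/mol above the complex of the two partners; N6-C4 measures 2.40 Å (bond order 0.07), N7-C1 measures 2.57 Å (0.07).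

Where does the transition state lie on this stretch? 33% of the stretch of the path in which the bonds change lies before the transition state.

How high is the barrier there? The calculation gives a barrier of 19.5 kcal/mol at B3LYP-D3(BJ)/def2-SVP in the gas phase, in electronic energy, above the complex of the two partners. Beside it stands a barrier of 24.0 kcal/mol at ωB97M-V/def2-TZVP//B3LYP-D3(BJ)/def2-SVP in the gas phase, in electronic energy, above the complex of the two partners.

Is this transition state early or late? Early or late is judged here by the bond orders: on average the two forming bonds have come 22% of their way at the transition state (early under 40%, late over 60%), which makes it early; the place on the way, in per cent of the stretch, is a second measure. Along the path the bonds change in one stage.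

Next I look again at N6 with C4 and N7 with C1. In the computed path, 76% of the way along the stretch of the path in which the bonds change, the electronic energy at B3LYP-D3(BJ)/def2-SVP in the gas phase lies 10.3 kcal/mol below the complex of the two partners; N6-C4 measures 1.77 Å (bond order 0.80), N7-C1 measures 1.59 Å (0.98). From the point at 76% of that stretch the energy has 49.4 kcal/mol yet to fall to the minimum at the product end of the path. For the whole step, the calculation finds a reaction energy of -59.7 kcal/mol at B3LYP-D3(BJ)/def2-SVP in the gas phase, in electronic energy, between the minima at the two ends of the path.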